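In `CN(C)[C:6]([O:2][CH2:4][C:9](F)=[CH2:8])=[S:1]>>CN(C)[C:6](=[O:2])[S:1][CH2:8][C:9](F)=[CH2:4]` the bond to make is S1-C8 and the bond to break is O2-C4. The step drawn here, read from left to right, is a [3,3] rearrangement of an O-allylic thiono compound to the S-allylic thiolo compound, drawn as one step. Left side, `[CH2:8]=[C:9](F)[CH2:4][O:2][C:6](=[S:1])N(C)C`: C6 is the thiocarbonyl carbon, double-bonded to S1 and single-bonded to O2. O2 links C6 to the methylene C4. C4 is joined to C9, and C9 has a double bond out to the terminal methylene C8. Right side, `[CH2:4]=[C:9](F)[CH2:8][S:1][C:6](=[O:2])N(C)C`: C6 is now a carbonyl carbon, double-bonded to O2 and single-bonded to S1. S1 links C6 to the methylene C8. C8 is joined to C9, and the double bond from C9 runs out to C4, now the terminal methylene. Bookkeeping for the other bonds: C6-O2 rises to a double bond, S1-C6 drops to a single bond, C4-C9 rises to a double bond, and C9-C8 drops to a single bond. What the reacting atoms carry: C4 and C8 each have two hydrogens, and C9, the middle carbon of the three-carbon chain, has a fluorine. The third substituent on C6 is a dimethylamino group. The energies are electronic, in the gas phase; by reaction energy is meant the difference between the reactant and the product, each at its lowest located minimum; one set of geometries, optimised at B3LYP-D3(BJ)/def2-SVP, serves both levels. This step's reaction energy reads -12.5 kcal/mol at B3LYP-D3(BJ)/def2-SVP and -14.8 kcal/mol at B3LYP-D3(BJ)/def2-TZVP, a shift of -2.3 kcal/mol. For this class (367 counted steps), the same change of level shifts the reaction energy by -2.3 kcal/mol in the median, by -2.7 kcal/mol to -1.8 kcal/mol in eight of ten; among those counted, this step lies inside that span. Given a further step of the class, take 2.3 kcal/mol off the value at B3LYP-D3(BJ)/def2-SVP, and the result estimates that step's reaction energy at B3LYP-D3(BJ)/def2-TZVP; 0.5 kcal/mol is the margin (how far that span reaches from its median); that margin is on the change of level alone. Worked on this step, -12.5 kcal/mol less 2.3 kcal/mol makes -14.8 kcal/mol: the value at B3LYP-D3(BJ)/def2-TZVP, to the tenth; if the 2.3 kcal/mol is left out, the gap comes to 2.3 kcal/mol.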